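`[H]/N=[C:7](C)/[CH:2]=[C:3](/C)[O:8]C`

The ring in which the bonds change holds four reacting atoms at the saddle point, C7, C2, C3 and O8, in the step `[H]/N=[C:7](C)/[CH:2]=[C:3](/C)[O:8]C>>[H]/N=[C:7](\C)[O:8]C.C[C:3]#[CH:2]`. This step is classed by the bonds that change in it: a carbon-oxygen bond forms, a carbon-carbon bond breaks, a carbon-oxygen bond breaks and a carbon-carbon double bond becomes a triple bond; the other members are steps that start from one molecule, taken from a public data set and computed anew, that share this pattern. Membership goes by the changing bonds and by which of them share an atom, not by what else the molecule bears; the largest member has 10 non-hydrogen atoms. The reactant `[H]/N=[C:7](C)/[CH:2]=[C:3](/C)[O:8]C` is a single open-chain molecule, an imine joined through a carbon-carbon bond to an enol ether. C7 is the imine carbon: it carries a double bond to a nitrogen that bears one hydrogen, a methyl group, and a single bond to C2. C2 bears one hydrogen and is doubly bonded to C3. C3 carries a methyl group and O8, and O8 bears a methyl group of its own. Four bonds change between these atoms. O8 is linked to C3 in the reactant and to C7 in the product: C3-O8 breaks and C7-O8 forms. C7-C2 breaks, and the one molecule becomes two. C3-C2 rises to a triple bond. The two products are `[H]/N=[C:7](\C)[O:8]C`, an imidate in which C7 now bears the methoxy group in place of C2, and propyne, `[CH:2]#[C:3]C`, in which C3 with its methyl group and C2 with its hydrogen are the two ends of the new triple bond. In this class one molecule passes through the saddle point; its barriers here are measured from the minimum at the reactant end of the path, at B3LYP-D3(BJ)/def2-SVP, gas phase, on that level's own geometries and harmonic frequencies. Vibrations keep half a quantum each even at absolute zero: the zero-point energy; its change on the way to the saddle point goes into the barrier. For this step the calculation gives 93.4 kcal/mol in electronic energy and 89.3 kcal/mol with zero-point energy: its correction is -4.1 kcal/mol. 78 steps of the class are counted: their median correction is -3.4 kcal/mol, and four of five run from -4.2 kcal/mol to -2.4 kcal/mol; this step's correction lies inside that range. To estimate a further step of this class, take 3.4 kcal/mol off its electronic barrier and expect to be within 1.0 kcal/mol, as for at least four in five counted steps. Applied here the rule yields 90.0 kcal/mol, the calculation 89.3 kcal/mol; that leaves 0.7 kcal/mol, which is inside the margin.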